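How high is the barrier for `c12C(=O)C(=C(C(=O)c1cc(c(c2)O)O)O)/C=C/[C:6]([O:8][CH2:4][CH:3]=[CH2:1])=[CH:9]/CC>>c1(c(cc2C(=O)C(=C(/C=C/[C:6]([C@@H:9]([CH2:1][CH:3]=[CH2:4])CC)=[O:8])C(c2c1)=O)O)O)O`, and how long are the two changing bonds at the saddle point?

The forecaster thought on seeing these structures that the bonds would change in one concerted act. In kind, the step is a Claisen shift of an allyl enol ether.

Let us read the drawing with care. In the reactant, O8 links C6 to C4, and C4, C3 and C1 make up the allyl arm with its double bond between C3 and C1. C6 is doubly bonded to C9, which carries the ethyl group. C6 also bears an alkenyl arm that runs to a ring with a hydroxyl group and two carbonyl groups, and that ring is fused to a benzene ring with two hydroxyl groups. In the product, C1-C9 is the new bond and C4-O8 is lost. C6-C9 drops to a single bond, O8-C6 turns into a double bond, C3-C4 rises to a double bond, and C1-C3 falls to a single bond.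

The forecaster reasoned from the unsubstituted parent and expected the substituents to lower that parent's barrier moderately. The forecaster argued that conjugation of the C6 alkenyl arm to an electron-poor ring should stabilise the enone character developing at C6 and O8. The push from the enol ether oxygen should weaken C4-O8 in the reactant, though lost ground-state conjugation would limit that gain. At C9 the extra substitution should bring a small electronic benefit and a slight cost at the forming bond. The forecaster reasoned that the breaking bond should be slightly longer than in the parent, since the developing carbonyl fragment would be stabilised. C1 was thought to be an unhindered terminal methylene, so C9 should approach it in reasonably close contact.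

Now for the energies. The origin of structures and energies is OrbMol v2 (a neural network potential). The zero is the path's first minimum, in gas-phase electronic energy.

This step has a barrier of 26.8 kcal/mol. The blind forecast of 26.5 kcal/mol for the barrier proved 0.3 kcal/mol too low. Its energy balance is a reaction energy of -19.6 kcal/mol, between the two end minima. The barrier rests on one initial conformer.

Next, the bonds. GFN2-xTB gave the Wiberg bond orders. The transition state shows a C6-C9 bond order of 1.38 in the transition structure and an O8-C6 bond order of 1.32. Beside them stand a C3-C4 bond order of 1.35 and a C1-C3 bond order of 1.53.

The new carbon-carbon bond comes now. The product holds C1-C9 at 1.55 Å in the path's last minimum. The transition state shows a C1-C9 bond order of 0.36 at the transition state and C1-C9 at 2.18 Å at the transition state. The guess of 2.32 Å for C1-C9 came out 0.14 Å too long.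

That leaves the carbon-oxygen bond. The reactant holds C4-O8 at 1.43 Å at the reactant end. The transition state shows a C4-O8 bond order of 0.50 in the transition structure and C4-O8 at 1.85 Å at the saddle. The forecast of 2.00 Å for C4-O8 lay 0.15 Å too long. The potential approximates ωB97M-V in def2-TZVPD. One shift fitted to DFT on like steps lowered the energy of the saddle point by three tenths of a kcal/mol.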